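`C[CH2:8][C:1](C)(N)[CH:3]=O`

Start with what you can read off the drawing, before anyone runs anything. The reactant has a carbon, C1, that carries no hydrogen: on it sit a methyl group, an amino group, the aldehyde carbon C3 and the carbon C8. C3 carries its oxygen as a carbonyl group, plus one hydrogen. C8 is a methylene carbon: it bears a methyl group and two hydrogens, and one of those two is named H8. Here is the step as drawn: `C[CH2:8][C:1](C)(N)[CH:3]=O>>C/[CH:8]=[C:1](/C)N.O=[CH2:3]`.

What does that drawing demand of you? Read the two sides against each other. On the right stand two molecules. One is formaldehyde, built from C3, its oxygen, its hydrogen and H8. The other keeps the amino group and both methyl groups, with a double bond between C1 and C8. So C1-C3 breaks, C8-H8 breaks, C3-H8 forms and C1-C8 rises to a double bond. H8 travels from C8 to C3. The reacting atoms C1, C3, H8 and C8 form a ring of four atoms at the transition state.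

How hard should this be, from the structures alone? The forecaster reasoned that a hydrogen handed from one carbon to another would make a demanding process. It expected the amino group on C1 to stabilise the new double bond and to ease the cleavage of C1-C3. It expected the methyl groups to lend some further help to the alkene. The forecaster argued that a carbon-carbon single bond and a carbon-hydrogen bond would be given up for a new carbon-hydrogen bond and a pi bond. It concluded that the climb would stay demanding all the same. And the sequence? The forecaster reasoned that relief at C1 and the incipient help of the amino group should push the heavy-atom cleavage forward. It expected C1-C3 to change before C3-H8. It pictured the transition state midway along the path. It expected a single concerted stage.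

Now to the calculation. One word on the bookkeeping before any number: energies are given in electronic energy at B3LYP-D3(BJ)/def2-SVP in the gas phase, unless something else is named, and a barrier is counted from the minimum at the reactant end of the path. In the same spirit, by bond order is meant the Wiberg bond order in the IAO basis.

Go to a point near the reactant end of the stretch and look at the three distances around H8 and C3. 2% into the stretch of the path in which the bonds change, the electronic energy at B3LYP-D3(BJ)/def2-SVP in the gas phase stands at 21.3 kcal/mol above the minimum at the reactant end of the path; C3-H8 is 1.84 Å long (bond order 0.05), C8-H8 is 1.10 Å long (0.89), C1-C3 is 1.57 Å long (0.90).

Next you want the saddle point. Where does it lie? The transition state lies at 49% of the stretch of the path in which the bonds change. What do the atoms look like there? 49% into the stretch of the path in which the bonds change, the electronic energy at B3LYP-D3(BJ)/def2-SVP in the gas phase stands at 72.6 kcal/mol above the minimum at the reactant end of the path; C3-H8 is 1.26 Å long (bond order 0.60), C8-H8 is 1.64 Å long (0.23), C1-C3 is 1.77 Å long (0.60). For the height of the climb, you get a barrier of 72.6 kcal/mol in electronic energy above the minimum at the reactant end of the path at B3LYP-D3(BJ)/def2-SVP in the gas phase. Beside it stands a barrier of 75.2 kcal/mol in electronic energy above the minimum at the reactant end of the path at ωB97M-V/def2-TZVP//B3LYP-D3(BJ)/def2-SVP in the gas phase. As for that climb, the blind forecast of 52.0 kcal/mol for the barrier in electronic energy above the minimum at the reactant end of the path at B3LYP-D3(BJ)/def2-SVP in the gas phase was 20.6 kcal/mol too low. The blind forecast that the transition state would be central holds: judged by how far the bond changes have come, the transition state is central.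

Now set the bonds against each other. Do they change together or one after the other? C3-H8 is half changed at 42% of the stretch of the path in which the bonds change, and C1-C3 is half changed at 58% of that stretch. The other bond to the hydrogen gives a third mark: C8-H8 is half changed at 39% of that stretch. Along the path C8-H8 changes before C1-C3. The blind forecast that C1-C3 would change before C3-H8 along the path does not hold: along the path C3-H8 changes before C1-C3.

What of the overall shape of the path? The forecast that the path would run in one stage holds: the path has a single stage.

Last, step past the saddle point to a place close to the end of the stretch and look at the same three bonds once more. 97% into the stretch of the path in which the bonds change, the electronic energy at B3LYP-D3(BJ)/def2-SVP in the gas phase stands at 38.5 kcal/mol above the minimum at the reactant end of the path; C3-H8 is 1.12 Å long (bond order 0.89), C8-H8 is 2.20 Å long (0.00), C1-C3 is 2.17 Å long (0.15). At 97% of that stretch the path is not yet at its end: the energy there lies 19.7 kcal/mol above the minimum at the product end of the path. The calculation gives a reaction energy of 18.8 kcal/mol in electronic energy between the minima at the two ends of the path at B3LYP-D3(BJ)/def2-SVP in the gas phase.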